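The hydrogen member: `O=[C:6]1[CH2:9][CH:2]=[CH:5][CH2:1][O:4]1>>O=[C:6]=[O:4].[CH2:9]=[CH:2][CH:5]=[CH2:1]`

The propyl member: `CCC[C:2]1=[CH:5][CH2:1][O:4][C:6](=O)[CH2:9]1>>CCC[C:2]([CH:5]=[CH2:1])=[CH2:9].O=[C:6]=[O:4]`

Taken from left to right as drawn, the one reaction is a retro-hetero-Diels-Alder loss of carbon dioxide from a 3,6-dihydro-2-pyranone to a diene and so is the other.

Same in both reactions: the left-hand side is one molecule with a six-membered ring of five carbons and one oxygen, holding a ring double bond and a carbonyl group. The right-hand side is two molecules, carbon dioxide and a diene. Two bonds break, the same two in each reaction: C9-C6 and C1-O4. That takes the ring apart. O4-C6 rises to a double bond, so C6 ends up with double bonds to two oxygens, and that unit is the carbon dioxide. The four carbons left over make up the diene chain, C9, C2, C5, C1. C9-C2 rises to a double bond, C5-C1 rises to a double bond, and C2-C5 drops to a single bond. The one group that is changed stands on C2: a hydrogen in the hydrogen member, a propyl group in the propyl member, on both sides of each reaction. C2 is itself an atom whose bonds change. On the left-hand side the group is on a ring carbon of the double bond, next to C9. On the right-hand side it is on an inner carbon of the diene, next to the methylene end C9.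

Lower means further towards the negative; at 1.0 kcal/mol or less apart, two reaction energies are too close to call; only the level changes; the reaction energies stay electronic and in the gas phase; either member's reaction energy is a difference between the separate, relaxed molecules of the two sides: right-hand side less left-hand side; the structures of reactants and products were optimised once, at B3LYP-D3(BJ)/def2-SVP, and both levels use them.

For the reaction energy at M06-2X/def2-TZVP the calculation returns 1.3 kcal/mol for the hydrogen member and 2.6 kcal/mol for the propyl member: the hydrogen member is lower in reaction energy by 1.3 kcal/mol.

The hydrogen member has a reaction energy of 1.0 kcal/mol at ωB97M-V/def2-TZVP, the propyl member one of 2.8 kcal/mol; the hydrogen member's reaction energy is the lower of the two, by 1.8 kcal/mol.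

Subtracting the hydrogen member's reaction energy from the propyl member's gives the energy of a formal exchange: the propyl member's reaction forwards, the hydrogen member's backwards.

On going from M06-2X/def2-TZVP to ωB97M-V/def2-TZVP the reaction energy of the hydrogen member shifts by -0.3 kcal/mol, the one of the propyl member by +0.2 kcal/mol; that takes the difference from +1.3 kcal/mol to +1.8 kcal/mol: a change of 0.5 kcal/mol.

Within the class (387 counted pairs from 306 reactions), a pair's difference changes by a median of 0.3 kcal/mol, against 0.3 kcal/mol for a reaction energy alone, both as sizes; in eight pairs out of ten the change is 0.6 kcal/mol or less; a lower member can be named at M06-2X/def2-TZVP in 272 pairs: at ωB97M-V/def2-TZVP the same member is lower in 255, the other in none, and the call is too close in 17; this pair was itself counted.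

In the case of one more pair from this class, the difference at ωB97M-V/def2-TZVP can be put equal to the one at M06-2X/def2-TZVP, a rule that is off by 0.6 kcal/mol or less eight times out of ten; the lower member stays the lower in 255 of 272 pairs that can be ranked; single reaction energies are shifted no more than differences in this class: 0.3 kcal/mol against 0.3 kcal/mol in the median; agreement between the two settings is counted; the accuracy of either level is a separate matter.

This pair: a change of 0.5 kcal/mol in the difference, within the 0.6 kcal/mol that covers eight pairs in ten; and the hydrogen member keeps the lower reaction energy from M06-2X/def2-TZVP to ωB97M-V/def2-TZVP.

How often such an estimate holds was counted on some computed cases of the class; for further cases it may hold less often.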